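Take the structures in `C[C:6]([CH3:4])=[CH:8][CH-:7][N+:9]#[C:2]c1ccoc1>>C[C:6](=[CH2:4])/[CH:8]=[CH:7]\[N:9]=[CH:2]\c1ccoc1` as drawn. On the left, C2 carries a furan ring and stands in a triple bond to N9, which bears the positive charge. C7, the neighbour of N9, bears the negative charge. C8 links C7 to C6, and C6 carries two methyl groups, one of them C4, with H4 on it. On the right, the former H4 stands on C2 and C4 has become a methylene end. H4-C4 breaks and H4-C2 forms. C4-C6 gains double-bond character, C6-C8 drops to a single bond, C8-C7 rises to a double bond, and C2-N9 drops from a triple to a double bond.

The step drawn here, read from left to right, is a [1,6] shift of hydrogen from a methyl group, cis to the dipole on the far carbon of the vinyl group, to the nitrile carbon of a C-vinyl nitrile ylide, giving a 2-azatriene.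

What has to be known before anyone quotes a barrier for this? How high does the saddle point lie, in which kind of energy, and counted from where? And where does the path end?

A convention comes first: unless something else is named, an energy here is an electronic energy at ωB97M-V/def2-TZVP on geometries from B3LYP-D3(BJ)/def2-SVP in the gas phase and a barrier is counted from the reactant at its lowest located minimum. On those terms the step has a barrier that comes to 16.8 kcal/mol in electronic energy above the reactant at its lowest located minimum at ωB97M-V/def2-TZVP//B3LYP-D3(BJ)/def2-SVP in the gas phase. Now start from that bare electronic energy and take one term at a time.

What happens once zero-point energy enters? The step then has a barrier that comes to 14.5 kcal/mol in electronic energy with zero-point energy above the reactant at its lowest located minimum at ωB97M-V/def2-TZVP//B3LYP-D3(BJ)/def2-SVP in the gas phase. Does the other functional show a shift of the same sign? At B3LYP-D3(BJ)/def2-SVP in the gas phase, electronic energy with zero-point energy in place of electronic energy lowers the barrier, counted from the reactant at its lowest located minimum, by 2.3 kcal/mol.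

And with enthalpy? Here the step has a barrier that comes to 13.7 kcal/mol in enthalpy above the reactant at its lowest located minimum at ωB97M-V/def2-TZVP//B3LYP-D3(BJ)/def2-SVP in the gas phase. The same question goes to the other functional: at B3LYP-D3(BJ)/def2-SVP in the gas phase, enthalpy in place of electronic energy lowers the barrier, counted from the reactant at its lowest located minimum, by 3.1 kcal/mol.

Next comes the quantity a sceptic asks about most often, the free energy. The step has a barrier that comes to 16.0 kcal/mol in free energy (harmonic, 1 atm) above the reactant at its lowest located minimum at ωB97M-V/def2-TZVP//B3LYP-D3(BJ)/def2-SVP in the gas phase. Beside it stands a second comparison: at B3LYP-D3(BJ)/def2-SVP in the gas phase, free energy (harmonic, 1 atm) in place of electronic energy moves the barrier, counted from the reactant at its lowest located minimum, by 0.8 kcal/mol: the two values count as about the same.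

Does the treatment of the low modes matter? With low modes after Grimme, the step has a barrier that comes to 15.6 kcal/mol in free energy (low modes after Grimme, 1 atm) above the reactant at its lowest located minimum at ωB97M-V/def2-TZVP//B3LYP-D3(BJ)/def2-SVP in the gas phase. The comparison for that treatment runs the same way as before: at B3LYP-D3(BJ)/def2-SVP in the gas phase, free energy (low modes after Grimme, 1 atm) in place of electronic energy lowers the barrier, counted from the reactant at its lowest located minimum, by 1.2 kcal/mol.

One term remains. A standard state is the reference concentration of a dissolved species, the one at which its free energy is quoted. With that reference, the two counts are a barrier that comes to 16.0 kcal/mol in free energy (harmonic, 1 M) above the reactant at its lowest located minimum at ωB97M-V/def2-TZVP//B3LYP-D3(BJ)/def2-SVP in the gas phase and a barrier that comes to 15.6 kcal/mol in free energy (low modes after Grimme, 1 M) above the reactant at its lowest located minimum at ωB97M-V/def2-TZVP//B3LYP-D3(BJ)/def2-SVP in the gas phase.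

That leaves the zero of the count. Every barrier so far starts from the zero named in the convention. The minimum at the end of the path is a starting point of its own, and from it the step has a barrier that comes to 13.3 kcal/mol in electronic energy above the minimum at the reactant end of the path at ωB97M-V/def2-TZVP//B3LYP-D3(BJ)/def2-SVP in the gas phase.

Where does the step lead? The step ends with a -23.2 kcal/mol reaction energy in electronic energy between the minima at the two ends of the path at ωB97M-V/def2-TZVP//B3LYP-D3(BJ)/def2-SVP in the gas phase. That step shows a -17.7 kcal/mol reaction energy in electronic energy between the minima at the two ends of the path at B3LYP-D3(BJ)/def2-SVP in the gas phase.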